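`C[N:3]1[CH2:2][C@:8](C)(c2ccc(Br)cc2)[C:7]1=O`

Notes on this one, for later. Bonds first. Nothing has to be joined between atoms that start out apart: the two bonds to be broken are C8-C7 and C2-N3. The step as drawn is `C[N:3]1[CH2:2][C@:8](C)(c2ccc(Br)cc2)[C:7]1=O>>C[N:3]=[C:7]=O.C[C:8](c1ccc(Br)cc1)=[CH2:2]`. The step drawn here, read from left to right, is a [2+2] cycloreversion of a beta-lactam to an alkene and an isocyanate.

Reading the left side. The ring has four atoms. Going round it, the atoms are N3, C2, C8, C7 and back to N3. N3 carries a methyl group. C2 is a methylene carbon. C8 carries a methyl group and a para-bromophenyl group, and it is the stereocentre of the molecule. C7 is the carbonyl carbon, with its oxygen outside the ring.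

Reading the right side. Cut C8-C7 and C2-N3 and the ring falls into two fragments. N3 stays joined to C7, and these atoms make up `C[N:3]=[C:7]=O`, with the methyl group still on N3 and the oxygen still on C7. C2 stays joined to C8, and these atoms make up `[CH2:2]=[C:8](C)c1ccc(Br)cc1`, with the methyl and para-bromophenyl groups still on C8 and C2 as a terminal methylene. N3-C7 rises to a double bond. C8-C2 rises to a double bond.

For the energies from here on, unless something else is named, an energy here is an electronic energy at B3LYP-D3(BJ)/def2-SVP in the gas phase and a barrier is counted from the minimum at the reactant end of the path. For the bonds, the bond orders are of Wiberg's kind, in the IAO basis.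

Now the two bonds to watch along the path, C8-C7 and C2-N3. 5% of the way along the stretch of the path in which the bonds change, the electronic energy at B3LYP-D3(BJ)/def2-SVP in the gas phase lies 22.2 kcal/mol above the minimum at the reactant end of the path; C8-C7 measures 1.56 Å (bond order 0.85), C2-N3 measures 1.70 Å (0.88).

Where does the transition state lie? The transition state comes at 64% of the stretch of the path in which the bonds change. How far have the bond changes come at that point? Judged by how far the bond changes have come at the transition state, 63% on average (under 40% early, over 60% late), the transition state is late; the per cent of the stretch says where it lies on the way, which is another measure. The path has a single stage.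

How high is the barrier? The climb comes out as a 55.3 kcal/mol barrier at B3LYP-D3(BJ)/def2-SVP in the gas phase, in electronic energy, above the minimum at the reactant end of the path. Beside it stands a 58.2 kcal/mol barrier at ωB97M-V/def2-TZVP//B3LYP-D3(BJ)/def2-SVP in the gas phase, in electronic energy, above the minimum at the reactant end of the path.

Next, C8-C7 and C2-N3 at the transition state. 64% of the way along the stretch of the path in which the bonds change, the electronic energy at B3LYP-D3(BJ)/def2-SVP in the gas phase lies 55.3 kcal/mol above the minimum at the reactant end of the path; C8-C7 measures 1.95 Å (bond order 0.40), C2-N3 measures 2.17 Å (0.28).

The path goes on beyond the point at 64% of that stretch: the energy there is still 48.7 kcal/mol above the minimum at the product end of the path. The calculation gives a reaction energy of 6.6 kcal/mol at B3LYP-D3(BJ)/def2-SVP in the gas phase, in electronic energy, between the minima at the two ends of the path.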